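`Clc1cccc([CH2:2]/[CH:8]=[CH:1]\[CH:10]=[CH:7]/[CH:5]=[CH2:3])c1>>Clc1cccc(/[CH:2]=[CH:8]/[CH:1]=[CH:10]\[CH:7]=[CH:5]/[CH3:3])c1`

`C1CC([CH2:2]/[CH:8]=[CH:1]\[CH:10]=[CH:7]/[CH:5]=[CH2:3])C1>>C1CC(/[CH:2]=[CH:8]/[CH:1]=[CH:10]\[CH:7]=[CH:5]/[CH3:3])C1`

As drawn, from left to right, either reaction is a [1,7]-sigmatropic hydrogen shift.

The single change between the two structures is the group on C2: the 3-chlorophenyl member carries a 3-chlorophenyl group there, and the cyclobutyl member a cyclobutyl group. The 3-chlorophenyl group is a benzene ring with a chlorine atom meta to the ring carbon joined to the chain. The cyclobutyl group is a saturated ring of four carbons, joined to the chain through one of them. Apart from that group, the two reactants are the same open chain of seven carbons, running C2, C8, C1, C10, C7, C5, C3. C2 is a saturated carbon bearing the group, H2 and a second hydrogen, and C3 is a terminal methylene carbon. In both reactions, the H2-C2 bond breaks and the H2-C3 bond forms, which carries H2 from one end of the chain to the other. C8-C1, C10-C7 and C5-C3 each drop to a single bond; C2-C8, C1-C10 and C7-C5 each rise to a double bond. The varied group therefore stands directly on a reacting atom, the carbon that loses H2. Each product is an open-chain triene with a methyl end at C3 and the varied group on C2, now a double-bonded carbon.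

Gaps of 1.0 kcal/mol or less are left uncalled; the energies in both media rest on the geometries optimised in the gas phase; the numbers compared are electronic energies at B3LYP-D3(BJ)/def2-SVP; either member's barrier starts from the reactant at its lowest located minimum.

The barriers in the gas phase are 18.2 kcal/mol for the 3-chlorophenyl member and 20.7 kcal/mol for the cyclobutyl member: the two lie 2.5 kcal/mol apart, and the 3-chlorophenyl member has the lower barrier.

The 3-chlorophenyl member's barrier stands at 18.9 kcal/mol and the cyclobutyl member's at 21.3 kcal/mol in a conductor-like polarizable continuum model of acetonitrile; the 3-chlorophenyl member's is the lower by 2.4 kcal/mol.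

Set against the gas phase, the conductor-like model of acetonitrile moves the 3-chlorophenyl member's barrier by +0.7 kcal/mol and the cyclobutyl member's by +0.6 kcal/mol; the gap, the cyclobutyl member's barrier less the 3-chlorophenyl member's, goes from +2.5 kcal/mol to +2.4 kcal/mol: a move of 0.1 kcal/mol.

Among 164 counted pairs that 66 reactions of the class form, the same change of medium moves a barrier by 0.5 kcal/mol in the median and a pair's gap by 0.1 kcal/mol, sizes without sign; eight of ten gaps move by 0.5 kcal/mol or less; counted over the 102 pairs whose gap is called in the gas phase: the same order in the conductor-like model of acetonitrile in 95, the other order in none, too close to call in 7; this pair is one of those counted.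

Where a further pair of the class comes in, the gap in the conductor-like model of acetonitrile is usually found within 0.5 kcal/mol of the gap in the gas phase; a barrier by itself moves by 0.5 kcal/mol in the median, at least twice as far as a gap (0.1 kcal/mol); how true the continuum model is lies outside these numbers.

With 0.1 kcal/mol, the move of this pair's gap lies within the allowance of 0.5 kcal/mol; and the order stands: the lower barrier is the 3-chlorophenyl member's in the gas phase and in the conductor-like model of acetonitrile.

How often such an estimate holds was counted on some computed cases of the class; for further cases it may hold less often.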